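The bonds to be made in `C[Si](C)(C)[C:4]#[N+:1][O-:7].C[C:9]#[C:2]Br>>C[Si](C)(C)[c:4]1[n:1][o:7][c:9](C)[c:2]1Br` are C4-C2 and O7-C9. As drawn, from left to right, this step is a 1,3-dipolar cycloaddition of a nitrile oxide to an alkyne. One reactant is trimethylsilyl nitrile oxide, a linear chain of C4, N1 and O7 as drawn: C4 is triple-bonded to N1, N1 bears the formal positive charge, and O7 bears the formal negative charge. The other reactant is bromopropyne, whose triple bond joins C2 and C9. The new bond C4-C2 joins the carbon bearing the trimethylsilyl group to the carbon bearing the bromine atom. The new bond O7-C9 joins the oxygen atom to the carbon bearing the methyl group. The nitrile oxide supplies three ring atoms, C4, N1 and O7, and the alkyne supplies two, C2 and C9, which gives the five-membered isoxazole ring of the product, a structure drawn with no formal charges. C4-N1 and C2-C9, each triple in its reactant, are ring bonds in that product. Every barrier here is an electronic energy at B3LYP-D3(BJ)/def2-SVP; as its zero a barrier has the separated molecules; the geometries are those optimised in the gas phase, and a solvent model enters by single-point energies on them. For this step the calculation gives a barrier of 15.4 kcal/mol in the gas phase and of 17.5 kcal/mol in a conductor-like polarizable continuum model of acetonitrile; the shift with the change of medium is +2.1 kcal/mol. Among the steps counted for the class, 285 in all, the median shift of the barrier is +2.0 kcal/mol; eight of ten lie between +1.1 kcal/mol and +2.9 kcal/mol; this step is one of the counted; it lies within that span. With a further step of the class in view, the barrier in the gas phase plus 2.0 kcal/mol serves as the estimate of the one in the conductor-like model of acetonitrile; that estimate has a margin of 0.9 kcal/mol, the span's greatest distance from the median; the margin is on the shift alone, not on how true the continuum model is. This step's barrier by the rule is 15.4 kcal/mol plus 2.0 kcal/mol, which is 17.4 kcal/mol; the barrier computed in the conductor-like model of acetonitrile is 17.5 kcal/mol; the gap, 0.1 kcal/mol, lies inside the margin; with nothing added the gap would be 2.1 kcal/mol.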